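Two bonds have to break in `COc1ccccc1[C:4]1=[C:2](C(F)(F)F)[CH2:7][S:3](=O)(=O)[CH2:5]1>>COc1ccccc1[C:4]([C:2](C(F)(F)F)=[CH2:7])=[CH2:5].O=[S:3]=O`: C7-S3 and C5-S3. No atoms that were apart become bonded, because the four carbons already form a chain, C7 to C2 to C4 to C5. C7-C2 rises to a double bond, C4-C5 rises to a double bond, and C2-C4 drops to a single bond. The starting ring has five atoms: S3, C7, C2, C4 and C5. S3 carries two oxygens, C2 the trifluoromethyl group, and C4 the aryl ring with its methoxy group. S3 leaves with its two oxygens as sulfur dioxide, `O=S=O`. The four carbons remain as the diene `[CH2:5]=[C:4]([C:2](=[CH2:7])C(F)(F)F)c1ccccc1OC`, with C7 and C5 as its methylene ends. The step drawn here, read from left to right, is a cheletropic loss of sulfur dioxide from a 3-sulfolene to a diene.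

What I want from the calculation is a price for this step. The saddle point and the minima on both sides were optimised at B3LYP-D3(BJ)/def2-SVP, and every other level here is a single point on those geometries. What barrier does the geometry's own level give? What does each single point give for this saddle point? And what reaction energy comes with each? What follows is electronic energy at B3LYP-D3(BJ)/def2-SVP in the gas phase wherever nothing else is named, with each barrier counted from the reactant at its lowest located minimum.

Starting with the level of the geometry, the loss of sulfur dioxide faces a barrier in electronic energy above the reactant at its lowest located minimum at B3LYP-D3(BJ)/def2-SVP in the gas phase that comes to 20.9 kcal/mol. A single point that keeps the basis set and changes the method gives a barrier in electronic energy above the reactant at its lowest located minimum at ωB97X-D/def2-SVP//B3LYP-D3(BJ)/def2-SVP in the gas phase that comes to 30.5 kcal/mol. Staying with that method and taking another basis set, the step carries a barrier in electronic energy above the reactant at its lowest located minimum at ωB97X-D/6-311+G(d,p)//B3LYP-D3(BJ)/def2-SVP in the gas phase that comes to 32.1 kcal/mol. Keeping that basis set and changing the method, the saddle point carries a barrier in electronic energy above the reactant at its lowest located minimum at M06-2X/6-311+G(d,p)//B3LYP-D3(BJ)/def2-SVP in the gas phase that comes to 29.2 kcal/mol. The remaining single point, with a method and basis set of its own, brings a barrier in electronic energy above the reactant at its lowest located minimum at PBE0-D3(BJ)/def2-TZVP//B3LYP-D3(BJ)/def2-SVP in the gas phase that comes to 35.7 kcal/mol.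

Now the other side of the step, the diene and sulfur dioxide as separate molecules. Between the ring and these two products stands a 9.8 kcal/mol reaction energy in electronic energy between the separate, relaxed molecules of the two sides at B3LYP-D3(BJ)/def2-SVP in the gas phase. The single points, in the same order, give a 13.9 kcal/mol reaction energy in electronic energy between the separate, relaxed molecules of the two sides at ωB97X-D/def2-SVP//B3LYP-D3(BJ)/def2-SVP in the gas phase and a 13.9 kcal/mol reaction energy in electronic energy between the separate, relaxed molecules of the two sides at ωB97X-D/6-311+G(d,p)//B3LYP-D3(BJ)/def2-SVP in the gas phase. Next come a 13.7 kcal/mol reaction energy in electronic energy between the separate, relaxed molecules of the two sides at M06-2X/6-311+G(d,p)//B3LYP-D3(BJ)/def2-SVP in the gas phase and a 26.4 kcal/mol reaction energy in electronic energy between the separate, relaxed molecules of the two sides at PBE0-D3(BJ)/def2-TZVP//B3LYP-D3(BJ)/def2-SVP in the gas phase.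

That leaves the barrier shifts, level by level, in the same order. For the first single point, going from B3LYP-D3(BJ)/def2-SVP to ωB97X-D/def2-SVP//B3LYP-D3(BJ)/def2-SVP, in electronic energy in the gas phase, raises the barrier, counted from the reactant at its lowest located minimum, by 9.6 kcal/mol. With the other basis set, going from B3LYP-D3(BJ)/def2-SVP to ωB97X-D/6-311+G(d,p)//B3LYP-D3(BJ)/def2-SVP, in electronic energy in the gas phase, raises the barrier, counted from the reactant at its lowest located minimum, by 11.2 kcal/mol. For the next method, going from B3LYP-D3(BJ)/def2-SVP to M06-2X/6-311+G(d,p)//B3LYP-D3(BJ)/def2-SVP, in electronic energy in the gas phase, raises the barrier, counted from the reactant at its lowest located minimum, by 8.3 kcal/mol. For the remaining single point, going from B3LYP-D3(BJ)/def2-SVP to PBE0-D3(BJ)/def2-TZVP//B3LYP-D3(BJ)/def2-SVP, in electronic energy in the gas phase, raises the barrier, counted from the reactant at its lowest located minimum, by 14.8 kcal/mol.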